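Look at what sits on the reacting atoms, and you have the whole problem in front of you. In `Clc1ccc([C:1]#[N+:9][S-:4])cc1` the carbon C1 carries the chloro-substituted aryl ring, N9 stands next to it with a formal plus charge, and S4 at the other end carries a formal minus charge and no further group. The chlorine stands on the ring, para to the ring carbon that bears C1. In propene, `C[CH:5]=[CH2:8]`, C5 bears the methyl group and C8 is a bare methylene end. Each partner therefore has one end with a group on it and one end without.

How can the two fit together? There are two ways, and each closes a five-membered ring. On the substituted carbon at sulfur path, C1-C8 forms and S4-C5 forms, giving `C[C@H:5]1[CH2:8][C:1](c2ccc(Cl)cc2)=[N:9][S:4]1`. On the substituted carbon at carbon path, C1-C5 forms and S4-C8 forms, giving `C[C@H:5]1[CH2:8][S:4][N:9]=[C:1]1c1ccc(Cl)cc1`. In both, the bond between C5 and C8 drops to a single bond, and the triple bond between C1 and N9 drops to a double bond. Where does the methyl group end up? In one product it stands on the ring carbon next to sulfur, and in the other on the ring carbon next to C1.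

What would you expect from the structures alone? Two lines of thought would point to the same path. The forecaster reasoned that C5 on C1 would bring the methyl group close to the aryl ring. It reasoned that C5 on S4 would put the methyl group beside bare sulfur. The forecaster thought that the occupied orbital of propene would have its larger lobe on C8. The forecaster thought that the empty orbital of the aryl partner would be concentrated on C1. The best overlap would then pair C1 with C8 and S4 with C5. The forecaster expected that the substituted carbon at sulfur path would have the lower barrier. The forecaster judged that the methyl group would open only a moderate gap between the barriers.

The level is ωB97M-V/def2-TZVP//B3LYP-D3(BJ)/def2-SVP in the gas phase and the energies are given in electronic energy, unless something else is named; a barrier is counted from the separated molecules. On the order of the two barriers: the blind forecast that the substituted carbon at sulfur path would have the lower barrier holds: the barrier in electronic energy above the separated molecules at ωB97M-V/def2-TZVP//B3LYP-D3(BJ)/def2-SVP in the gas phase on the substituted carbon at carbon path, 10.4 kcal/mol, is higher than that on the substituted carbon at sulfur path, 9.3 kcal/mol. The blind forecast of 2.5 kcal/mol for the gap by which the substituted carbon at sulfur path would lie below the other, both barriers taken in electronic energy above the separated molecules at ωB97M-V/def2-TZVP//B3LYP-D3(BJ)/def2-SVP in the gas phase, came out 1.4 kcal/mol too large, which counts as a hit.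

In the calculation, the substituted carbon at sulfur path is favoured over the substituted carbon at carbon path, of the paths computed. How wide is the gap? The barrier in electronic energy above the separated molecules at ωB97M-V/def2-TZVP//B3LYP-D3(BJ)/def2-SVP in the gas phase of the substituted carbon at carbon path lies 1.1 kcal/mol above that of the substituted carbon at sulfur path.

You now have both barriers from the common zero. Turn to the other side of the reaction, the products. How do the two compare? The reaction energy in electronic energy between the separate, relaxed molecules of the two sides at ωB97M-V/def2-TZVP//B3LYP-D3(BJ)/def2-SVP in the gas phase on the substituted carbon at sulfur path, -53.4 kcal/mol, and that on the substituted carbon at carbon path, -52.5 kcal/mol, are about the same.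

Now, what sets the two transition states apart? By bond order is meant the Wiberg bond order in the IAO basis, by charge the IAO charge, at B3LYP-D3(BJ)/def2-SVP. The transition state is early in both paths, and the two paths are about the same in the mean share of their change in bond order that the two forming bonds have made and the charge on C1, all at the transition state.

What differs, then? Ask how evenly the two new bonds develop, and you learn that the synchronicity at the transition state of the substituted carbon at carbon path, 0.97, is larger than that at the transition state of the substituted carbon at sulfur path, 0.91. Sulfur is the next place to look: the charge on S4 at the transition state of the substituted carbon at carbon path, 0.05 e, is more positive than that at the transition state of the substituted carbon at sulfur path, 0.01 e.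

The two carbons of propene come next. The substituted carbon at sulfur path has C5 with a charge of -0.10 e at the transition state of the substituted carbon at sulfur path and C8 with a charge of -0.32 e. The substituted carbon at carbon path has C5 with a charge of -0.15 e at the transition state of the substituted carbon at carbon path and C8 with a charge of -0.28 e.

The last question is how much of the picture hangs on the level of theory. You can judge that by setting one more pair of barriers beside the pair you have seen. The barrier in electronic energy above the separated molecules at B3LYP-D3(BJ)/def2-SVP in the gas phase on the substituted carbon at carbon path, 6.1 kcal/mol, is higher than that on the substituted carbon at sulfur path, 4.7 kcal/mol.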